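`[CuH:5]<-1(<-[C:3]2N(c3c(cc(cc3C)C)C)CCN2c2c(cc(C)cc2C)C)<-[CH:1](=[CH2:2]1)CNc1nc(c2c(n(nc2)C)n1)Nc1ccc(cc1)F`

Start with the organic partner, a terminal alkene held side-on on Cu5 through C1 and C2, as in `[CuH:5]<-1(<-[C:3]2N(c3c(cc(cc3C)C)C)CCN2c2c(cc(C)cc2C)C)<-[CH:1](=[CH2:2]1)CNc1nc(c2c(n(nc2)C)n1)Nc1ccc(cc1)F>>[Cu:5](<-[C:3]1N(c2c(cc(C)cc2C)C)CCN1c1c(C)cc(cc1C)C)[C@H:1]([CH3:2])CNc1nc2n(ncc2c(Nc2ccc(cc2)F)n1)C`. From C1 a methylene leads through an amine nitrogen to a fused ring system that carries a fluorophenylamino group. An arrow shows a ligand atom that lends electrons to the metal, and arrows from neighbouring carbons stand for one side-on hold. Now look at the metal: besides the alkene, Cu5 holds H5. The ligands of Cu5 at the start include a dimesityl imidazolidinylidene carbene. Its carbon C3 stays on Cu5 in the drawing at both start and end.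

You asked what this step does. What happens here is the shift of a hydride from copper to the end carbon of a bound alkene. By the drawing, C2-H5 forms, and Cu5-H5 and Cu5-C2 break. At the end, C1 holds Cu5 by a single bond, C2 is a methyl group carrying the former H5, and the side-on hold is gone.

The drawing leaves questions open. Which carbon of the alkene takes the hydride, and did the calculation choose? The drawing fixed the direction of addition, the calculation did not choose it, and the direction with Cu5 on C2 is not covered here. Does the hydride go for some other group of the molecule first? Whether the hydride would take another group of the molecule first was not examined.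

Now for the three points. The origin of both energies and geometries is a neural network potential named OrbMol v2; OrbMol v2 was fitted to ωB97M-V/def2-TZVPD, and a small network trained at this level on similar steps corrected both geometries and energies. All three points were treated with paired spins, as a singlet. At the start Cu5-H5 is 1.57 Å, at the transition state 1.62 Å, and at the start Cu5-C2 is 2.04 Å, at the saddle point 2.03 Å. Meanwhile, C2-H5 comes to 1.55 Å at the transition state. C1-C2 moves from 1.38 Å at the start to 1.45 Å at the transition state, and Cu5-C3 is 1.89 Å in the transition state. Bond lengths at the end are not given, as too few were checked.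

Last come the energies. The measure is gas-phase electronic energy, from the starting form. This step carries a barrier that comes to 18.7 kcal/mol. A single initial conformer stands behind the barrier. The step ends 13.9 kcal/mol below its start. Electronic energies include no zero-point energy, while a hydrogen moves in this step.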